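In `CC/[CH:8]=[CH:6]/[C+](OC)[CH:1]=[CH2:3]>>CC[C@H:8]1[CH2:3][CH+:1]C(OC)=[CH:6]1`, one bond has to be made, C3-C8, and none has to be broken. The step drawn here, read from left to right, is a 4 pi electrocyclic ring closure of a pentadienyl cation. The drawing demands three further changes: C3-C1 drops to a single bond, C6-C8 drops to a single bond and the bond between C6 and the methoxy-bearing carbon rises to a double bond. C3 is a methylene end with no substituent. C8 carries an ethyl group and one hydrogen, and the closure turns it into a stereocentre. The methoxy group stands on the central carbon of the chain, which bears the formal positive charge in the reactant; this carbon lies between C1 and C6 and is neither of the two atoms being joined. In the product the formal charge is drawn on C1. The product is a five-membered carbon ring.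

How close do the two ends come at the saddle point? The optimised structure shows C3-C8 measuring 2.02 Å at the transition state, and the path ends with C3-C8 measuring 1.54 Å at the product end of the path. The bond orders are of Wiberg's kind, in the IAO basis and the charges are IAO charges, at B3LYP-D3(BJ)/def2-SVP. C3-C8 has made 47% of its change in bond order at the transition state. How does the new link stand beside the two drawn double bonds? The saddle point has a bond order of 0.48 for C3-C8, with a bond order of 1.41 for C3-C1 and a bond order of 1.35 for C6-C8. Where does this point lie between reactant and product, and does the path pause on the way? The transition state is central, and along the path the bonds change in one stage.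

Does charge collect on either of the ends being joined? The methylene end has C3 with a charge of -0.17 e at the reactant end of the path and C3 with a charge of -0.19 e at the transition state. The ethyl-bearing end has C8 with a charge of 0.02 e at the reactant end of the path and C8 with a charge of -0.03 e at the transition state.

How high is the climb to this saddle point? Unless something else is named, an energy here is an electronic energy at ωB97M-V/def2-TZVP on geometries from B3LYP-D3(BJ)/def2-SVP in the gas phase, and a barrier is counted from the reactant at its lowest located minimum. In the calculation, the climb amounts to a barrier of 21.5 kcal/mol in electronic energy above the reactant at its lowest located minimum at ωB97M-V/def2-TZVP//B3LYP-D3(BJ)/def2-SVP in the gas phase. What does a surrounding medium do to this climb? Going from the gas phase to the SMD (solvation model based on density) continuum model of toluene at B3LYP-D3(BJ)/def2-SVP, in electronic energy, lowers the barrier, counted from the reactant at its lowest located minimum, by 2.0 kcal/mol, and going from the gas phase to the SMD (solvation model based on density) continuum model of acetonitrile at B3LYP-D3(BJ)/def2-SVP, in electronic energy, lowers the barrier, counted from the reactant at its lowest located minimum, by 3.6 kcal/mol. Where does the step end? The balance of the ring closure is a 4.1 kcal/mol reaction energy in electronic energy between the separate, relaxed molecules of the two sides at ωB97M-V/def2-TZVP//B3LYP-D3(BJ)/def2-SVP in the gas phase.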